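Question: describe the transition state and the energetics of the addition of the aldehyde `NC(O)(O)C=O` to ethene `C=C`, which gives the ketone `CCC(=O)C(N)(O)O`.

How does one aldehyde carbon hand its hydrogen to one end of an alkene while it binds the other end? The labelled reaction is `NC(O)(O)[CH:4]=O.[CH2:5]=[CH2:3]>>NC(O)(O)[C:4](=O)[CH2:3][CH3:5]`. In the reactant, C4 is the carbonyl carbon. It carries the hydrogen H4, the carbonyl oxygen, and a neighbouring carbon that holds an amino group and two hydroxyl groups. The partner is plain ethene, C3 and C5, each a methylene end.

Setting reactant and product side by side gives the list of changes. C3-C4 forms, C5-H4 forms, and C4-H4 breaks. C3-C5 is drawn double in ethene and single in the product, so it drops to a single bond. The four reacting atoms C4, C3, C5 and H4 close a ring of four atoms at the saddle point. The carbonyl oxygen and the substituted carbon stay bonded to C4 on both sides.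

Three questions are open. What are the distances in that four-membered ring? Which of the changing bonds has come further? How high is the barrier, and what does the way back cost?

On the geometry, the calculation gives C5-H4 at 1.73 Å and C3-C4 at 1.72 Å and C4-H4 at 1.19 Å at the transition state.

Distances alone do not say how far a bond has come, and bond orders are needed; charges are IAO charges and bond orders are Wiberg bond orders in the IAO basis, at B3LYP-D3(BJ)/def2-SVP on the data set's geometries. For the carbon-carbon bond and the hydrogen's new bond the calculation finds that the bond order of C5-H4 at the transition state, 0.19, is smaller than that of C3-C4, 0.66. As shares of each bond's own change, C3-C4 stands at 67% of its change in bond order at the transition state, and C5-H4 stands at 19% of its change in bond order. For the bond that the hydrogen gives up, C4-H4 stands at 25% of its change in bond order. Set against the new carbon-carbon bond, at the transition state, C3-C4 is further along than C4-H4. What remains of the alkene bond is C3-C5 with a bond order of 1.23 at the transition state. Where does the saddle point stand overall? The calculation finds that on average the three forming and breaking bonds stand at 37% of their change in bond order, and this is an early transition state.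

Where does the charge sit in the ring? The calculation gives C3 with a charge of -0.30 e at the transition state and C4 with a charge of 0.19 e.

Now the energies: energies are given in electronic energy at B3LYP-D3/TZVP in the gas phase, unless something else is named, and a barrier is counted from the separate reactants, each as the data set optimised it on its own. The energies are the RGD1 data set's own, at B3LYP-D3/TZVP; the set assigned the saddle point to this reaction with a trained classifier and reports no path followed from it at a DFT level; bond orders and charges are ours, at B3LYP-D3(BJ)/def2-SVP on the data set's geometries. For the forward direction the calculation gives a barrier of 47.6 kcal/mol in electronic energy at B3LYP-D3/TZVP in the gas phase (above the separate reactants, each as the data set optimised it on its own). How do the two sides compare? The calculation gives a reaction energy of -29.8 kcal/mol in electronic energy at B3LYP-D3/TZVP in the gas phase (between the molecules of the two sides, each as the data set optimised it on its own). For the way back, the calculation gives a reverse barrier of 77.4 kcal/mol in electronic energy at B3LYP-D3/TZVP in the gas phase (above the product as the data set optimised it on its own).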